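`C=C/[CH:3]=[N+:9](/C)[O-:6].C/[CH:8]=[CH:7]/C=O>>C=C[C@@H:3]1[N:9](C)[O:6][C@H:7](C=O)[C@H:8]1C`

`C=C/[CH:3]=[N+:9](/C)[O-:6].C/[CH:8]=[CH:7]/[N+](=O)[O-]>>C=C[C@@H:3]1[N:9](C)[O:6][C@H:7]([N+](=O)[O-])[C@H:8]1C`

The two reactions drawn here belong to one class: read from left to right, each is a 1,3-dipolar cycloaddition of a nitrone to an alkene.

The formyl member and the nitro member share one nitrone. Its carbon C3 is double-bonded to the nitrogen N9 and carries a vinyl group, whose double bond stays as it is in both reactions. N9 has a methyl group and a formal positive charge; the oxygen O6 on N9 has the formal negative charge. The two alkenes share a frame as well: C8 carries a methyl group, C7 carries the group that differs, and C8-C7 is the double bond that reacts. The bond changes are the same in both members. C3-C8 forms and O6-C7 forms, and these two new bonds join the partners. C3-N9 drops to a single bond, and C8-C7 drops to a single bond. The formal charges on N9 and O6 are gone in the product. The one change between the members is the group on C7: a formyl group in the formyl member, and a nitro group, bound through its nitrogen, in the nitro member. It sits directly on C7, an atom that takes a new bond, the one to O6. Each product is a saturated five-membered ring running C3, N9, O6, C7, C8, with the vinyl group on C3, the methyl group on C8 and the formyl or nitro group on C7.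

One set of geometries, from B3LYP-D3(BJ)/def2-SVP, serves both levels; every barrier below is an electronic energy in the gas phase; gaps of 1.0 kcal/mol or less are left uncalled; the zero of both barriers is the separated molecules.

At B3LYP-D3(BJ)/def2-SVP one finds a barrier of 11.4 kcal/mol for the formyl member and of 10.3 kcal/mol for the nitro member; the nitro member's is the lower by 1.1 kcal/mol.

At ωB97M-V/def2-TZVP the barrier is 16.2 kcal/mol for the formyl member and 14.7 kcal/mol for the nitro member; the gap is 1.5 kcal/mol, and the lower barrier is the nitro member's.

The barriers move by +4.8 kcal/mol for the formyl member and by +4.4 kcal/mol for the nitro member between B3LYP-D3(BJ)/def2-SVP and ωB97M-V/def2-TZVP; with its sign, as the nitro member's barrier less the formyl member's, the gap reads -1.1 kcal/mol and then -1.5 kcal/mol: a move of 0.4 kcal/mol.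

Among 340 counted pairs that 432 reactions of the class form, a barrier's move has a median size of 5.3 kcal/mol, a gap's move one of 0.6 kcal/mol, and eight of ten gaps move by no more than 1.0 kcal/mol; the order that is called at B3LYP-D3(BJ)/def2-SVP, in 249 pairs, stands at ωB97M-V/def2-TZVP in 214, is turned round in 1 and is too close to call in 34; this pair is one of those counted.

If a further pair of this class is in question, carry the gap over from B3LYP-D3(BJ)/def2-SVP to ωB97M-V/def2-TZVP unchanged and allow 1.0 kcal/mol, which covers eight cases of ten; a barrier by itself moves by 5.3 kcal/mol in the median, at least twice as far as a gap (0.6 kcal/mol); none of these numbers says how accurate either level is.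

For this pair the gap's move is 0.4 kcal/mol: within the 1.0 kcal/mol that covers eight cases of ten; the order of the two holds, with the nitro member the lower at B3LYP-D3(BJ)/def2-SVP as at ωB97M-V/def2-TZVP.

How often such an estimate holds was counted on some computed cases of the class; for further cases it may hold less often.

The members are compared by their exo transition states, and the endo ones are left out.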